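Exam question: follow the step `C[N:7](C)Cc1ccoc1.C[CH2:9][Br:6]>>C[N+:7](C)(Cc1ccoc1)[CH2:9]C.[Br-:6]` from its reactant end to its product end, and state where its transition state lies and how high its barrier is.

N7 carries two methyl groups and a methylene arm that ends on a furan ring, a ring of five atoms with one oxygen. C9 is a methylene carbon that carries a methyl group and Br6. None of the bonds of the furan ring stands among those that change. In this step N7-C9 forms and C9-Br6 breaks. As drawn, N7 ends with a formal positive charge and Br6 ends as bromide with a formal negative charge.

The step drawn here, read from left to right, is a Menshutkin reaction (an amine with an alkyl halide).

From the structures one would expect the lone pair on N7 to push in at C9 from the back as Br6 leaves. The forecaster reasoned that the furan ring would barely change the nucleophilicity of N7. C9 was thought to be a comfortable centre for substitution, and bromide should be a good leaving group. The forecaster argued that charge would have to build up from two neutral partners, so a barrier should remain in spite of the help of the medium. It reasoned that both changes would pass through a single transition state in one smooth stage. The forecaster expected the carbon-bromine bond to change slightly ahead of the nitrogen-carbon bond. It judged that the transition state would lie near the centre of the path.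

The level is B3LYP-D3(BJ)/ma-def2-SVP (with p functions on hydrogen) in a conductor-like polarizable continuum model of acetonitrile and the energies are given in electronic energy, unless something else is named; a barrier is counted from the complex of the two partners; the geometries were optimised in that medium too. Bond orders are Wiberg bond orders in the IAO basis and charges are IAO charges.

The two bonds to look at are N7-C9 and C9-Br6: at 2% of the stretch of the path in which the bonds change the electronic energy at B3LYP-D3(BJ)/ma-def2-SVP (with p functions on hydrogen) in a conductor-like polarizable continuum model of acetonitrile is 2.7 kcal/mol above the complex of the two partners, with N7-C9 at 2.71 Å (bond order 0.04), C9-Br6 at 2.09 Å (0.87).

Where does the transition state lie? The transition state lies at 39% of the stretch of the path in which the bonds change. The blind forecast that the transition state would be central does not hold: judged by how far the bond changes have come, the transition state is early.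

How high is that saddle point? The calculation gives a barrier in electronic energy above the complex of the two partners at B3LYP-D3(BJ)/ma-def2-SVP (with p functions on hydrogen) in a conductor-like polarizable continuum model of acetonitrile that comes to 8.6 kcal/mol. Computed beside it is a barrier in electronic energy above the complex of the two partners at ωB97M-V/def2-TZVP//B3LYP-D3(BJ)/ma-def2-SVP (with p functions on hydrogen) in a conductor-like polarizable continuum model of acetonitrile that comes to 13.7 kcal/mol. The blind forecast of 22.0 kcal/mol for the barrier in electronic energy above the complex of the two partners at B3LYP-D3(BJ)/ma-def2-SVP (with p functions on hydrogen) in a conductor-like polarizable continuum model of acetonitrile was 13.4 kcal/mol too high.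

Do C9-Br6 and N7-C9 change together or one after the other? The blind forecast that C9-Br6 would change before N7-C9 along the path has the numbers leaning in its favour: the bond orders put C9-Br6 ahead, though the lead is not wide enough on every measure for a firm call.

As for the shape of the path, the forecast that the path would run in one stage holds: the path runs in one stage.

The atoms to look at next are N7, C9 and Br6: at 50% of the stretch of the path in which the bonds change the electronic energy at B3LYP-D3(BJ)/ma-def2-SVP (with p functions on hydrogen) in a conductor-like polarizable continuum model of acetonitrile is 7.6 kcal/mol above the complex of the two partners, with N7-C9 at 2.21 Å (bond order 0.38), C9-Br6 at 2.55 Å (0.38).

The point at 50% of that stretch is not the path's end: its energy stands 36.7 kcal/mol above the minimum at the product end of the path. The calculation finds a reaction energy of -29.1 kcal/mol in electronic energy between the minima at the two ends of the path at B3LYP-D3(BJ)/ma-def2-SVP (with p functions on hydrogen) in a conductor-like polarizable continuum model of acetonitrile.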